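I start with what is drawn. The reactant is `c1ccc(C[C@@H:7]([O:6][CH:2]=[CH2:8])[CH:9]=[CH2:3])cc1`. C7 is the carbon in the middle of everything. It carries a benzyl group, the ether oxygen O6 and the vinyl group made of C9 and C3. O6 in turn carries a second vinyl group, made of C2 and C8. The product is `c1ccc(C/[CH:7]=[CH:9]/[CH2:3][CH2:8][CH:2]=[O:6])cc1`. There C2 and O6 make an aldehyde, and C7 and C9 share a trans double bond next to the benzylic methylene.

Now I list the changes. C8-C3 forms. O6-C7 breaks. C2-O6 rises to a double bond, and C7-C9 rises to a double bond. C8-C2 drops to a single bond, and C9-C3 drops to a single bond. The reacting atoms close a ring of six atoms at the transition state, and its shape is a boat.

What would one expect from the structures alone? The forecaster reasoned that this is a pericyclic shift with a single transition state and no intermediate, so the path should run in one stage. The forecaster argued that the breaking side should run ahead of the forming side. It reasoned that the oxygen-carbon bond would already be long while the two carbon ends were still apart. The forecaster thought that the benzyl-bearing C7 would stabilise positive character and so would strengthen that order. The forecaster judged that the transition state should be central. For the barrier, the forecaster pictured a chair value for the parent ether as its starting point. It reasoned that the substituent on C7 would trim that value and that the boat would push it back up.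

Now I walk the path. I need conventions before any number. For the energies, energies are given in electronic energy at B3LYP-D3(BJ)/def2-SVP in the gas phase, unless something else is named, and a barrier is counted from the minimum at the reactant end of the path. For the bonds, charges are IAO charges and bond orders are Wiberg bond orders in the IAO basis.

I look at the two sigma bonds near the start of the stretch. There, at 3% of the stretch of the path in which the bonds change the electronic energy at B3LYP-D3(BJ)/def2-SVP in the gas phase is 16.4 kcal/mol above the minimum at the reactant end of the path, with C8-C3 at 2.81 Å (bond order 0.03), O6-C7 at 1.52 Å (0.84).

Where does the top lie? The transition state comes at 43% of the stretch of the path in which the bonds change. The climb to it comes out as a barrier of 29.7 kcal/mol in electronic energy above the minimum at the reactant end of the path at B3LYP-D3(BJ)/def2-SVP in the gas phase. A single-point energy on the same geometry yields a barrier of 36.5 kcal/mol in electronic energy above the minimum at the reactant end of the path at ωB97M-V/def2-TZVP//B3LYP-D3(BJ)/def2-SVP in the gas phase. On the height, the blind forecast of 31.0 kcal/mol for the barrier in electronic energy above the minimum at the reactant end of the path at B3LYP-D3(BJ)/def2-SVP in the gas phase lies 1.3 kcal/mol over the calculated value and counts as a hit.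

Next I check the same two bonds just past the top. In the calculation, at 49% of the stretch of the path in which the bonds change the electronic energy at B3LYP-D3(BJ)/def2-SVP in the gas phase is 29.3 kcal/mol above the minimum at the reactant end of the path, with C8-C3 at 2.37 Å (bond order 0.36), O6-C7 at 2.07 Å (0.28).

How are the two sigma bonds timed? I take the midpoint of each change. For the ether bond, O6-C7 reaches half of its change at 35% of the stretch of the path in which the bonds change. For the carbon-carbon bond, C8-C3 reaches half of its change at 59% of that stretch. The sequence: the blind forecast that O6-C7 would change before C8-C3 along the path holds: along the path O6-C7 changes before C8-C3.

Then the place of the saddle point between the two ends. The forecast that the transition state would be central holds: judged by how far the bond changes have come, the transition state is central.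

One question is left, the number of stages. As for the course of the path, the forecast that the path would run in one stage holds: along the path the bonds change in one stage.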